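`C/[N:6]=[N+:4](\C)[N-:1]C(=O)C(F)(F)F.Br[C:3]#[CH:9]>>C[N:6]1[N:4](C)[N:1](C(=O)C(F)(F)F)[CH:9]=[C:3]1Br`

`C/[N:6]=[N+:4](\C)[N-:1]c1ccccc1Cl.Br[C:3]#[CH:9]>>C[N:6]1[N:4](C)[N:1](c2ccccc2Cl)[CH:9]=[C:3]1Br`

One class holds both reactions shown: taken from left to right as drawn, either one is a 1,3-dipolar cycloaddition of an azimine to an alkyne.

The single change between the two reactions is the group on N1: a trifluoroacetyl group in the trifluoroacetyl member, a 2-chlorophenyl group in the 2-chlorophenyl member. The left-hand side of each member holds two separate molecules. One is an open chain of three nitrogen atoms: N6 bears a methyl group and is drawn with a double bond to N4, N4 bears a methyl group and the formal positive charge, and N1 bears the formal negative charge. The other is the alkyne, with bromine on C3, hydrogen on C9 and a triple bond C3-C9. The right-hand side of each member is one uncharged molecule, a five-membered ring of N6, N4, N1, C9 and C3. This ring has two new bonds, N6-C3 and N1-C9, and no bond of the left-hand side is gone. N6-N4 drops to a single bond, and C3-C9 drops to a double bond. The changed group stands directly on N1, an atom whose bonds change, on both sides of the reaction. On the right-hand side, N1 is a ring atom between N4 and C9. The trifluoroacetyl group is attached to N1 through its carbonyl carbon, the 2-chlorophenyl group through a benzene ring carbon, with the chlorine on the neighbouring ring carbon.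

Only the level changes; the reaction energies stay electronic and in the gas phase; lower means further towards the negative; at 1.0 kcal/mol or less apart, two reaction energies are too close to call; the same structures, those optimised at B3LYP-D3(BJ)/def2-SVP, are used at both levels; either member's reaction energy is a difference between the separate, relaxed molecules of the two sides: right-hand side less left-hand side.

At M06-2X/def2-TZVP, -63.1 kcal/mol is computed as the reaction energy of the trifluoroacetyl member, -58.5 kcal/mol as that of the 2-chlorophenyl member; the trifluoroacetyl member's reaction energy is the lower of the two, by 4.6 kcal/mol.

At ωB97M-V/def2-TZVP the trifluoroacetyl member shows a reaction energy of -66.3 kcal/mol, the 2-chlorophenyl member one of -62.3 kcal/mol; the two differ by 4.0 kcal/mol, with the trifluoroacetyl member the lower.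

The difference, the 2-chlorophenyl member's reaction energy less the trifluoroacetyl member's, is itself a reaction energy: that of a formal exchange, the 2-chlorophenyl member's reaction run forwards and the trifluoroacetyl member's run backwards.

From M06-2X/def2-TZVP to ωB97M-V/def2-TZVP, -3.2 kcal/mol is the shift of the trifluoroacetyl member's reaction energy and -3.8 kcal/mol that of the 2-chlorophenyl member's; the difference was +4.6 kcal/mol and becomes +4.0 kcal/mol: a change of 0.6 kcal/mol.

In this class, where 570 pairs of 377 reactions are counted, one reaction energy shifts by 2.8 kcal/mol and a pair's difference by 0.3 kcal/mol (median sizes); in eight pairs out of ten the difference changes by 0.7 kcal/mol at most; ranking is possible at M06-2X/def2-TZVP for 473 pairs: at ωB97M-V/def2-TZVP the ranking comes out the same in 444, opposite in none, too close to call in 29; this pair was itself counted.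

If the pair is a new one of this class, take the difference at ωB97M-V/def2-TZVP to be its value at M06-2X/def2-TZVP: within 0.7 kcal/mol of that value eight times out of ten; the lower member stays the lower in 444 of 473 pairs that can be ranked; for a single reaction energy the median shift is 2.8 kcal/mol, two times the difference's 0.3 kcal/mol or more; the counts compare one setting with the other and give no verdict on either level.

For this pair the rule is off by 0.6 kcal/mol, a miss within the 0.7 kcal/mol that covers eight pairs in ten; and the trifluoroacetyl member keeps the lower reaction energy from M06-2X/def2-TZVP to ωB97M-V/def2-TZVP.

How often such an estimate holds was counted on some computed cases of the class; for further cases it may hold less often.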